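What sits at the atoms that react? The reactant `C1O[C@H:8]1[C@@H:4]1N[C@@H:6]1[CH3:5]` consists of two three-membered rings, an epoxide and an aziridine, joined by a carbon-carbon single bond. C8 is a carbon of the epoxide ring: it bears the ring oxygen, a ring methylene, H8 and C4. C4 and C6 are the two carbons of the aziridine ring, each bonded to the ring nitrogen and each bearing one hydrogen of its own. The nitrogen carries a hydrogen too. C4 is the ring carbon joined to C8. C6 bears a methyl group, whose carbon is C5, and H5 is one of the three hydrogens on C5.

What is the step as drawn? It is `C1O[C@H:8]1[C@@H:4]1N[C@@H:6]1[CH3:5]>>C1O[C:8]1=[CH:4]N[CH:6]=[CH2:5].[H][H]`.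

Steps of two public data sets, computed anew, with the same pattern of forming, breaking and order-changing bonds between the same elements make up its class.

Which bonds are lost? Three bonds break: C5-H5 on the methyl carbon, C8-H8 on the epoxide carbon, and C6-C4 inside the aziridine ring. With C6-C4 gone, that ring is open, and the nitrogen remains bonded to both C4 and C6. No bond to the oxygen or to the nitrogen changes.

What is new? H5-H8 forms, and the two hydrogens leave as a molecule of their own. C5-C6 rises to a double bond, which makes C5 a methylene end. C4-C8 rises to a double bond, which leaves C8 with no hydrogen, on an epoxide ring that stays closed.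

Which atoms make up the ring at the saddle point? There the reacting atoms form a ring of six atoms: H5, H8, C8, C4, C6 and C5.

The geometries come from B3LYP-D3(BJ)/def2-SVP; the barriers, electronic energies in the gas phase, count from the minimum at the reactant end of the path. This step's barrier is 89.1 kcal/mol at M06-2X/def2-TZVP and 88.5 kcal/mol at ωB97M-V/def2-TZVP: it moves by -0.6 kcal/mol. For that change the class's median is +1.0 kcal/mol over 35 steps computed alike; eight of ten lie between -0.7 kcal/mol and +2.0 kcal/mol; this step lies inside that span. The barrier at M06-2X/def2-TZVP with the class's median added came within 1.7 kcal/mol of the barrier at ωB97M-V/def2-TZVP in eight of ten or more of these steps: allow for as much on a next step of the class. For this step the sum is 90.1 kcal/mol and the barrier at ωB97M-V/def2-TZVP 88.5 kcal/mol: 1.6 kcal/mol apart, within the allowance; taken as it is, the barrier at M06-2X/def2-TZVP misses that at ωB97M-V/def2-TZVP by 0.6 kcal/mol; this step is itself among the 35 steps counted.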